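What happens, bond by bond, when this ketene meets this cyclopropene, and how high is the barrier on the way?

Let us begin with the groups on the reacting atoms, reading them from the drawing: `CC[C:9](C)=[C:7]=O.C[C:2]1=[CH:6]C1>>CC[C@:9]1(C)[C:7](=O)[C@H:6]2C[C@@:2]12C`. The step drawn here, read from left to right, is a [2+2] cycloaddition of a ketene with an alkene to a cyclobutanone.

Take the ketene on the left. It has a chain of two double bonds, running from C9 through C7 to the oxygen. C7 is the middle carbon of that chain, and its two neighbours are C9 and the oxygen. C9 is the outer carbon, and it carries an ethyl group and a methyl group.

The partner is a cyclopropene: a three-membered ring made of C2, C6 and one methylene carbon, with the double bond between C2 and C6. C2 carries a methyl group, and C6 carries a hydrogen. The methylene carbon is joined to both of them, and neither of its ring bonds stands among the bonds that change.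

Four carbons carry the change. Two bonds form between the molecules. C9-C2 is a new bond, and it joins the carbon with the ethyl and methyl groups to the carbon with the methyl group. C7-C6 is a new bond, and it joins the middle carbon of the ketene to the carbon with the hydrogen. C9-C7 drops to a single bond. C6-C2 drops to a single bond. The carbon-oxygen double bond at C7 is drawn on both sides of the reaction.

New in the product is a four-membered ring of C9, C7, C6 and C2, which shares the bond between C6 and C2 with the three-membered ring. C7 is now a ring ketone carbon, C9 bears its ethyl and methyl groups on the new ring, and C2 and C6 keep their methyl group and hydrogen at the fusion of the two rings.

Both barriers count from the separated molecules, at B3LYP-D3(BJ)/def2-SVP, with geometries and harmonic frequencies of that level, as ideal gases at 298.15 K and 1 atm each; in this class two molecules meet at the saddle point. The Gibbs free energy of activation is the electronic barrier plus the changes in zero-point energy and thermal enthalpy, plus the entropy term, which is minus the temperature times the change in entropy. The barrier goes from 19.1 kcal/mol in electronic energy to 32.2 kcal/mol in free energy: by +13.1 kcal/mol. By itself the entropy term is +13.0 kcal/mol: two molecules that moved freely are one unit at the saddle point, and that motion is now vibration. Four in five of 86 counted reactions of the class show a correction from +12.9 kcal/mol to +14.9 kcal/mol, median +14.1 kcal/mol; here it lies inside that range. Among these reactions a correction of +14.1 kcal/mol brought the electronic barrier to the one in free energy, within a margin of 1.2 kcal/mol, in at least four cases in five. 19.1 kcal/mol plus 14.1 kcal/mol makes 33.2 kcal/mol; computed: 32.2 kcal/mol; the gap, 1.0 kcal/mol, lies inside the margin.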